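`C[S@:4](=O)[O:8][CH2:1][C:7]([N+](=O)[O-])=[CH2:9]`

I read the drawing first. S4 carries a methyl group and a doubly bonded oxygen, and O8 ties it to the methylene C1. C1 sits on C7, and C7 bears the nitro group and a double bond to the methylene end C9. The whole step as drawn is `C[S@:4](=O)[O:8][CH2:1][C:7]([N+](=O)[O-])=[CH2:9]>>C[S@@:4](=O)([CH2:9][C:7]([N+](=O)[O-])=[CH2:1])=[O:8]`. Now I commit to the bonds. C9-S4 forms. C1-O8 breaks. C7-C1 rises to a double bond, and C9-C7 drops to a single bond. O8-S4 rises to a double bond. At the transition state the reacting atoms form a ring of five atoms.

As drawn, from left to right, this step is a [2,3] rearrangement of an allyl sulfinate to an allyl sulfone.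

How high should the barrier be? The forecaster reasoned that the nitro group on C7 would make the alkene strongly electron-poor. The forecaster expected C9 to welcome the lone pair on S4. It reasoned that the barrier should sit clearly below that of an unactivated allyl sulfinate.

And the driving force? The forecaster judged the sulfone to be the sink of sulfur-oxygen chemistry. It argued that trading a sulfur-oxygen single bond and a carbon-oxygen single bond for a sulfur-carbon bond and a very strong sulfur-oxygen double bond should pay. The new alkene should stay conjugated with the nitro group. The forecaster concluded that the reaction should be markedly downhill.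

Now I need a convention for the energies. Barriers are counted from the reactant at its lowest located minimum; unless something else is named they are given in electronic energy, in the gas phase, at ωB97M-V/def2-TZVP//B3LYP-D3(BJ)/def2-SVP. I start from the bare saddle point, and the calculation arrives at a barrier of 29.7 kcal/mol in electronic energy above the reactant at its lowest located minimum at ωB97M-V/def2-TZVP//B3LYP-D3(BJ)/def2-SVP in the gas phase. The blind forecast of 24.0 kcal/mol for the barrier in electronic energy above the reactant at its lowest located minimum at ωB97M-V/def2-TZVP//B3LYP-D3(BJ)/def2-SVP in the gas phase lies 5.7 kcal/mol under the calculated value.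

I go on to the next kind of energy. With zero-point energy I reach a barrier of 29.2 kcal/mol in electronic energy with zero-point energy above the reactant at its lowest located minimum at ωB97M-V/def2-TZVP//B3LYP-D3(BJ)/def2-SVP in the gas phase. The enthalpy comes to a barrier of 28.7 kcal/mol in enthalpy above the reactant at its lowest located minimum at ωB97M-V/def2-TZVP//B3LYP-D3(BJ)/def2-SVP in the gas phase. Free energy brings a barrier of 30.6 kcal/mol in free energy (harmonic, 1 atm) above the reactant at its lowest located minimum at ωB97M-V/def2-TZVP//B3LYP-D3(BJ)/def2-SVP in the gas phase. Treating the low modes differently gives a barrier of 29.9 kcal/mol in free energy (low modes after Grimme, 1 atm) above the reactant at its lowest located minimum at ωB97M-V/def2-TZVP//B3LYP-D3(BJ)/def2-SVP in the gas phase.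

One more choice remains. For dissolved species, the standard state of a free energy is the reference concentration at which each species is counted. The harmonic treatment then stands at a barrier of 30.6 kcal/mol in free energy (harmonic, 1 M) above the reactant at its lowest located minimum at ωB97M-V/def2-TZVP//B3LYP-D3(BJ)/def2-SVP in the gas phase. The Grimme treatment stands at a barrier of 29.9 kcal/mol in free energy (low modes after Grimme, 1 M) above the reactant at its lowest located minimum at ωB97M-V/def2-TZVP//B3LYP-D3(BJ)/def2-SVP in the gas phase.

Where does the step lead? The smaller basis gives a 2.2 kcal/mol reaction energy in electronic energy between the minima at the two ends of the path at B3LYP-D3(BJ)/def2-SVP in the gas phase. The path has a -12.4 kcal/mol reaction energy in electronic energy between the minima at the two ends of the path at ωB97M-V/def2-TZVP//B3LYP-D3(BJ)/def2-SVP in the gas phase. The separated molecules have a -12.1 kcal/mol reaction energy in electronic energy between the separate, relaxed molecules of the two sides at ωB97M-V/def2-TZVP//B3LYP-D3(BJ)/def2-SVP in the gas phase. The blind forecast of -22.0 kcal/mol for the reaction energy in electronic energy between the separate, relaxed molecules of the two sides at ωB97M-V/def2-TZVP//B3LYP-D3(BJ)/def2-SVP in the gas phase lies 9.9 kcal/mol under the calculated value.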